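Start with the drawing, and look at which groups sit on or next to the reacting atoms: `O=[N+]([O-])c1cccc([N+:3](=[CH2:4])[CH-:1]/[CH:10]=[CH:8]\[CH3:7])c1>>O=[N+]([O-])c1cccc([N:3]([CH3:4])/[CH:1]=[CH:10]\[CH:8]=[CH2:7])c1`. The step drawn here, read from left to right, is a [1,6] shift of hydrogen from a methyl group, cis to the dipole on the far carbon of the vinyl group, to the methylene end of a vinyl azomethine ylide, giving an N-methyl-1-aminodiene.

Where is the migrating hydrogen at the outset? H7 is one of three hydrogens on C7, the methyl carbon, and C7 is bonded to C8, which is joined to C10 by a double bond. And the receiving end? C4 is a methylene carbon with two hydrogens, doubly bonded to N3. N3 carries the formal positive charge, and its third substituent is a phenyl ring with a nitro group meta to the nitrogen. The remaining neighbour of N3 is C1, which bears one hydrogen and the formal negative charge and is bonded to C10. How far does the hydrogen travel along the chain? Count the atoms: C7, C8, C10, C1, N3, C4 make six, with H7 leaving one end and arriving at the other.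

Which bonds have to change? H7-C7 breaks and H7-C4 forms. C7-C8 rises to a double bond, C8-C10 drops to a single bond, C10-C1 rises to a double bond, and N3-C4 drops to a single bond. What is new in the product? C4 now bears three hydrogens as a methyl group on N3, C7 is a terminal methylene carbon, and the two formal charges on N3 and C1 are gone.

B3LYP-D3(BJ)/def2-SVP, gas phase, for energies, geometries and harmonic frequencies alike; in this class one molecule passes through the saddle point, and both barriers count from the reactant at its lowest located minimum. No vibration is ever at rest; what all of them keep at absolute zero is the zero-point energy, and its change enters the barrier. In electronic energy the barrier is 3.4 kcal/mol, with zero-point energy 2.4 kcal/mol: this step's correction comes to -1.0 kcal/mol. 127 steps of the class are counted: their median correction is -1.6 kcal/mol, and four of five run from -2.1 kcal/mol to -1.2 kcal/mol; this step's correction lies over that range. The electronic barrier of a further step, lowered by 1.6 kcal/mol, estimates the barrier with zero-point energy; the margin, 0.5 kcal/mol, was enough for at least four in five counted steps. Applied here the rule yields 1.8 kcal/mol, the calculation 2.4 kcal/mol; that leaves 0.6 kcal/mol, which is outside the margin.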